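`CC(C)/[CH:3]=[S+:7]/[O-:1].C1COC(C[C:6]#[CH:5])O1`

The ring in which the bonds change has five atoms at the saddle point, C3, S7, O1, C6 and C5, and it belongs to the step `CC(C)/[CH:3]=[S+:7]/[O-:1].C1COC(C[C:6]#[CH:5])O1>>CC(C)[C@@H:3]1[S:7][O:1][C:6](CC2OCCO2)=[CH:5]1`. The step drawn here, read from left to right, is a 1,3-dipolar cycloaddition of a sulfine (a thiocarbonyl oxide) to an alkyne.

What do the structures say must happen? On the left, C3 carries the isopropyl group and one hydrogen and is double-bonded to S7. S7 carries a formal positive charge, and O1 on it a formal negative one. In the other molecule, C5 is the terminal carbon of the triple bond, and C6 carries the methylene link to the ring with two oxygens. Two bonds form, C3-C5 and O1-C6. C3-S7 drops to a single bond, and C5-C6 drops to a double bond. The product keeps S7 bonded to both C3 and O1.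

Where does the geometry come from? The saddle point and the minima on both sides were optimised at B3LYP-D3(BJ)/def2-SVP in gas phase, and every other level here is a single point on those geometries. How high is the barrier, then, and what does each level make of it? What follows is electronic energy at B3LYP-D3(BJ)/def2-SVP in the gas phase wherever nothing else is named, with each barrier counted from the separated molecules. The step has a barrier of 8.8 kcal/mol in electronic energy above the separated molecules at B3LYP-D3(BJ)/def2-SVP in the gas phase.

What does B3LYP/def2-SVP give? That single point carries a barrier of 16.0 kcal/mol in electronic energy above the separated molecules at B3LYP/def2-SVP//B3LYP-D3(BJ)/def2-SVP in the gas phase. And ωB97M-V/def2-TZVP? The calculation there arrives at a barrier of 19.9 kcal/mol in electronic energy above the separated molecules at ωB97M-V/def2-TZVP//B3LYP-D3(BJ)/def2-SVP in the gas phase.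

What do the same levels give for the whole step, from one side of the arrow to the other? The level of the geometry has a reaction energy of -69.1 kcal/mol in electronic energy between the separate, relaxed molecules of the two sides at B3LYP-D3(BJ)/def2-SVP in the gas phase. Beside it stands a reaction energy of -61.2 kcal/mol in electronic energy between the separate, relaxed molecules of the two sides at B3LYP/def2-SVP//B3LYP-D3(BJ)/def2-SVP in the gas phase. The remaining single point brings a reaction energy of -55.7 kcal/mol in electronic energy between the separate, relaxed molecules of the two sides at ωB97M-V/def2-TZVP//B3LYP-D3(BJ)/def2-SVP in the gas phase.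

What does the dispersion term do to the barrier? At B3LYP-D3(BJ)/def2-SVP, in electronic energy, the D3(BJ) dispersion term lowers the barrier, counted from the separated molecules, by 7.2 kcal/mol. How large is the remaining shift? In electronic energy in the gas phase, the change from B3LYP-D3(BJ)/def2-SVP to ωB97M-V/def2-TZVP//B3LYP-D3(BJ)/def2-SVP raises the barrier, counted from the separated molecules, by 11.1 kcal/mol.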